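`CO/[CH:9]=[CH:6]/[CH:3]=[CH:7]\[CH:5]=[C:11](\Cl)[CH3:10]`

Let us look at the two ends of the chain as drawn: C9 carries the methoxy group, while C11 carries a chlorine atom and the methyl carbon C10, which holds H10. Here is the step on the board: `CO/[CH:9]=[CH:6]/[CH:3]=[CH:7]\[CH:5]=[C:11](\Cl)[CH3:10]>>CO[CH2:9]/[CH:6]=[CH:3]\[CH:7]=[CH:5]/[C:11](Cl)=[CH2:10]`. H10-C10 breaks and H10-C9 forms. Along the chain, C10-C11, C5-C7 and C3-C6 each rise to a double bond, while C11-C5, C7-C3 and C6-C9 each drop to a single bond.

As drawn, from left to right, this step is a [1,7]-sigmatropic hydrogen shift.

Before we write any energies, let us follow the forecaster from the structures alone. The forecaster reasoned that the chain would have to coil to bring the methyl hydrogen across to C9. The forecaster argued that this folding and the stretching of a strong carbon-hydrogen bond would set the barrier. It expected the methoxy group to build electron density at the receiving carbon (probably a mistake, since in an enol ether the density builds at the far carbon of the double bond, here C6) and the chlorine to withdraw some, with only a slight easing of the climb. On the energy of the step, the forecaster reasoned that the reactant would benefit from its conjugated enol ether and its trisubstituted double bond. It expected the product to lie above the reactant because the product would give up both.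

Now for the energies: the level is ωB97M-V/def2-TZVP//B3LYP-D3(BJ)/def2-SVP in the gas phase and the energies are given in electronic energy, unless something else is named; a barrier is counted from the reactant at its lowest located minimum. The calculation gives a barrier of 34.5 kcal/mol in electronic energy above the reactant at its lowest located minimum at ωB97M-V/def2-TZVP//B3LYP-D3(BJ)/def2-SVP in the gas phase. The blind forecast of 25.0 kcal/mol for the barrier in electronic energy above the reactant at its lowest located minimum at ωB97M-V/def2-TZVP//B3LYP-D3(BJ)/def2-SVP in the gas phase lies 9.5 kcal/mol under the calculated value.

Let us go along the ladder of energies. The next rung is a barrier of 31.4 kcal/mol in electronic energy with zero-point energy above the reactant at its lowest located minimum at ωB97M-V/def2-TZVP//B3LYP-D3(BJ)/def2-SVP in the gas phase. Beyond it we write a barrier of 30.7 kcal/mol in enthalpy above the reactant at its lowest located minimum at ωB97M-V/def2-TZVP//B3LYP-D3(BJ)/def2-SVP in the gas phase. The rung after that carries a barrier of 32.9 kcal/mol in free energy (harmonic, 1 atm) above the reactant at its lowest located minimum at ωB97M-V/def2-TZVP//B3LYP-D3(BJ)/def2-SVP in the gas phase.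

The treatment after Grimme places each vibration's entropy between that of a harmonic oscillator and that of a free rotor, the softer the vibration the closer to the rotor, and it keeps zero-point energy and enthalpy harmonic. With that treatment we have a barrier of 32.5 kcal/mol in free energy (low modes after Grimme, 1 atm) above the reactant at its lowest located minimum at ωB97M-V/def2-TZVP//B3LYP-D3(BJ)/def2-SVP in the gas phase.

The standard state comes next, and the harmonic count stands at a barrier of 32.9 kcal/mol in free energy (harmonic, 1 M) above the reactant at its lowest located minimum at ωB97M-V/def2-TZVP//B3LYP-D3(BJ)/def2-SVP in the gas phase. The Grimme count stands at a barrier of 32.5 kcal/mol in free energy (low modes after Grimme, 1 M) above the reactant at its lowest located minimum at ωB97M-V/def2-TZVP//B3LYP-D3(BJ)/def2-SVP in the gas phase.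

The path also has a starting point of its own. Counting from there, we have a barrier of 27.6 kcal/mol in electronic energy above the minimum at the reactant end of the path at ωB97M-V/def2-TZVP//B3LYP-D3(BJ)/def2-SVP in the gas phase.

Where does the step lead? The step shows a reaction energy of 8.9 kcal/mol in electronic energy between the minima at the two ends of the path at B3LYP-D3(BJ)/def2-SVP in the gas phase. We also record a reaction energy of 6.6 kcal/mol in electronic energy between the minima at the two ends of the path at ωB97M-V/def2-TZVP//B3LYP-D3(BJ)/def2-SVP in the gas phase. We then write a reaction energy of 14.0 kcal/mol in electronic energy between the separate, relaxed molecules of the two sides at ωB97M-V/def2-TZVP//B3LYP-D3(BJ)/def2-SVP in the gas phase. The blind forecast of 4.0 kcal/mol for the reaction energy in electronic energy between the separate, relaxed molecules of the two sides at ωB97M-V/def2-TZVP//B3LYP-D3(BJ)/def2-SVP in the gas phase lies 10.0 kcal/mol under the calculated value.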